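`C[c:9]1[n:4][n:8][n:2](Cc2ccccc2)[n:3]1`

C9-N4 and N2-N8 are the two bonds to break in `C[c:9]1[n:4][n:8][n:2](Cc2ccccc2)[n:3]1>>C[C:9]#[N+:3][N-:2]Cc1ccccc1.[N:4]#[N:8]`, and the drawing makes no bond between atoms that start out unbonded.

As drawn, from left to right, this step is a loss of dinitrogen from a 2-substituted tetrazole to a nitrile imine.

Start with the reactant, `C[c:9]1[n:4][n:8][n:2](Cc2ccccc2)[n:3]1`: a five-membered ring of one carbon and four nitrogens. Going round it, the order is C9, N4, N8, N2, N3 and back to C9. C9 carries a methyl group. N2 carries a benzyl group, attached through its methylene carbon. N3, N4 and N8 carry no substituent. Cutting C9-N4 and N2-N8 takes the neighbours N4 and N8 out of the ring as a pair, and they leave as `[N:4]#[N:8]`, with N8-N4 drawn as a triple bond. The other three ring atoms end up in the open chain `C[C:9]#[N+:3][N-:2]Cc1ccccc1`, in the order C9, N3, N2, with C9-N3 drawn as a triple bond. Note the formal charges in that chain: positive on N3, negative on N2. The dinitrogen carries no formal charge.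

Barriers are heights above the reactant at its lowest located minimum; the structures are the gas-phase ones throughout, and a solvent model is laid on them in single-point calculations; the barriers told here are electronic energies, all at B3LYP-D3(BJ)/def2-SVP.

For this step the calculation gives a barrier of 43.2 kcal/mol in the gas phase and of 45.5 kcal/mol in a conductor-like polarizable continuum model of acetonitrile: the change of medium shifts the barrier by +2.3 kcal/mol.

With 274 steps of this class counted, the shifts centre on a median of +3.0 kcal/mol, with eight of ten inside +1.0 kcal/mol to +3.6 kcal/mol; this step is one of the counted; it lies within that span.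

For a further step that belongs to this class, the class's rule gives that step's barrier in the conductor-like model of acetonitrile as the one in the gas phase plus 3.0 kcal/mol, the margin being 2.0 kcal/mol, the span's greatest distance from the median; the margin speaks of the shift alone and leaves open whether the continuum model is right; with 2.0 kcal/mol of margin on 3.0 kcal/mol, eight cases of ten share the sign of the shift, while its size runs from +1.0 kcal/mol to +3.6 kcal/mol.

This step's barrier by the rule is 43.2 kcal/mol plus 3.0 kcal/mol, which is 46.2 kcal/mol; computed in the conductor-like model of acetonitrile, the barrier is 45.5 kcal/mol; the gap, 0.7 kcal/mol, lies inside the margin; had nothing been added, 2.3 kcal/mol would lie between the two.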